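`C/[C:5]([N:7]=[N+:8]=[N-:3])=[N:1]\c1ccccc1F`

N1-N3 is the one bond that has to be made, and nothing breaks outright. Everything else here is a matter of how the bonding is redistributed along a chain of atoms that stay connected. Whole change with labels, for later reference: `C/[C:5]([N:7]=[N+:8]=[N-:3])=[N:1]\c1ccccc1F>>C[c:5]1[n:7][n:8][n:3][n:1]1-c1ccccc1F`.

The reactant is `C/C(N=[N+]=[N-])=N\c1ccccc1F`, or with labels `C/[C:5]([N:7]=[N+:8]=[N-:3])=[N:1]\c1ccccc1F`. It is an open chain, with the benzene ring of the aryl group as its only ring. The central carbon is C5. It carries a methyl group, the azide group through N7, and a double bond to N1. N1 carries the aryl group, a benzene ring with a fluorine on the carbon next to the one attached to N1. The azide chain runs N7, N8, N3, with the formal plus charge on N8 and the formal minus charge on N3. N3 is the free end of that chain. As drawn, the methyl group and the aryl group stand on the same side of the N1-C5 double bond, and the azide group stands across from the aryl group.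

Closing N1-N3 joins the free end of the azide to the nitrogen that bears the aryl group, so a ring closes through N1, C5, N7, N8 and N3. In the same step, C5-N7 gains double-bond character and N1-C5 and N7-N8 each drop to a single bond, reading the ring with its double bond at C5-N7.

The product is `Cc1nnnn1-c1ccccc1F`, with labels `C[c:5]1[n:7][n:8][n:3][n:1]1-c1ccccc1F`. Its new ring has five members, one carbon and four nitrogens, and no formal charges remain. The methyl group stays on C5, now a ring carbon. The aryl group stays on N1, now a ring nitrogen, and its fluorine stays where it was. N7, N8 and N3 carry no substituent. One molecule goes in and one comes out, with the same atoms.

This reaction's class has a card, which rests on 31 reactions of our own computing; each is, as drawn, an azide-tetrazole ring closure, and has a path that joins its two ends; all of them start from an acetimidoyl azide. Energies are electronic energies at ωB97M-V/def2-TZVP//B3LYP-D3(BJ)/def2-SVP in the gas phase; a barrier counts from the minimum at the reactant end of the path. On the card the middle eight tenths of the barriers run from 13.7 kcal/mol to 15.7 kcal/mol, around a median of 15.1 kcal/mol. With each member left out in turn, the median of the others misses its barrier by 0.8 kcal/mol on the mean and comes within two kcal/mol for 97% of them. Made without this reaction, the estimate is 15.0 kcal/mol. The barrier from the calculation itself is 15.2 kcal/mol. That lies inside the span of the card's middle eight tenths. The estimate came out 0.2 kcal/mol too low, a miss smaller than the card's mean error of 0.8 kcal/mol. At the saddle point, for N1-N3 eight of ten of the card's reactions have 2.13 Å to 2.19 Å, the card estimates 2.16 Å, and the calculation gives 2.16 Å. By how far its bonds have changed, this is an early transition state.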